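Let us put the two reactants on the board, `[H][H]` and `[H]/[N:8]=[CH:9]/[CH:7]=[C:6]=N`, and beside them the product, `[H]/N=[CH:6]/[CH:7]=[CH:9]/[NH2:8]`. On seeing these structures the forecaster thought of an addition of dihydrogen over the four-atom chain from N8 to C6. The forecaster pictured the two hydrogens and the four chain atoms as a ring in which six electrons shift.

What we can read off the drawings ourselves is plain enough. Ha-Hb breaks. C6-Hb forms, and N8-Ha forms. In the chain, N8-C9 drops to a single bond, C9-C7 rises to a double bond, and C6-C7 drops to a single bond. The product side is one molecule.

Now to the forecaster's reasoning toward a barrier. The forecaster judged the reactant chain to be rich in energy and the product to be a stabilised, conjugated amine. The forecaster reasoned that N8 would take Ha as something like a proton, and that C6 would take Hb as something like a hydride. It reasoned that breaking the strong bond of dihydrogen would remain costly. The forecaster thought that additions of this kind to plain hydrocarbon chains should be costly as well, and that the energy release and the polarity here should bring the barrier down from there.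

On the look of the transition state the reasoning was short. The forecaster argued that a step releasing so much energy should have an early transition state. The bond between the two hydrogens was expected to be stretched only moderately there. The contact between C6 and Hb was expected to be long still, beyond a normal bond of carbon to hydrogen.

That is the whole forecast, and we turn the board over to the calculation.

The saddle point and the energies are the RGD1 data set's: electronic energies at B3LYP-D3/TZVP in the gas phase, each side as the set optimised it, each molecule on its own. The set assigned the saddle point to this reaction with a trained classifier and reports no path followed from it at a DFT level. Bond orders (Wiberg, IAO basis) and IAO charges are ours, at B3LYP-D3(BJ)/def2-SVP on the set's geometries.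

We begin with geometry, at the ring of six reacting atoms. On the carbon side the optimised saddle point has C6-Hb at 1.68 Å at the transition state. The forecast of 1.65 Å for C6-Hb was 0.03 Å too short, which counts as a hit. Next we look at the bond that breaks, and the same structure shows Ha-Hb at 1.16 Å. For this length, the forecast of 0.95 Å for Ha-Hb was 0.21 Å too short. The third side of the hydrogen transfer is N8-Ha at 1.22 Å.

Lengths are one measure, and bond orders are another. Between the two new bonds, the bond order of N8-Ha at the transition state, 0.57, is larger than that of C6-Hb, 0.36. The breaking bond carries a bond order of 0.35 for Ha-Hb at the transition state. In the chain we find a bond order of 1.52 for N8-C9, a bond order of 1.31 for C9-C7 and a bond order of 1.36 for C6-C7.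

How far has each bond come, as a share of its change between the reactant picture and the product picture? On the carbon side, C6-Hb has made 40% of its change in bond order at the transition state. On the nitrogen side, N8-Ha has made 62% of its change in bond order, and Ha-Hb has made 65% of its change in bond order. Ha-Hb and N8-Ha are about equally far along at the transition state, while at the transition state, C6-Hb is less advanced than N8-Ha. All six changing bonds enter a synchronicity of 0.86 at the transition state. On average the three forming and breaking bonds stand at 56% of their change in bond order at the transition state. On where that places the saddle point between the two sides, the blind forecast that the transition state would be early does not hold: the transition state is central.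

That leaves the energies. For the step as a whole the data set has a reaction energy that comes to -41.8 kcal/mol. The way back from the product meets a 97.8 kcal/mol reverse barrier above the product. In the forward direction the calculation finds a barrier of 56.1 kcal/mol above the separate reactants. The blind forecast of 28.0 kcal/mol for the barrier was 28.1 kcal/mol too low.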